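`COC(=O)C[N+:4](=[CH2:9])[O-:3].CO[C:8]#[CH:2]>>COC(=O)C[N:4]1[CH2:9][CH:2]=[C:8](OC)[O:3]1`

`CC[N+:4](=[CH2:9])[O-:3].CO[C:8]#[CH:2]>>CC[N:4]1[CH2:9][CH:2]=[C:8](OC)[O:3]1`

Read from left to right, both reactions drawn here are of one class: each is a 1,3-dipolar cycloaddition of a nitrone to an alkyne.

The alkyne stays the same in the (methoxycarbonyl)methyl member and the ethyl member: a terminal alkyne, with a hydrogen on C2 and a methoxy group on C8. The other partner in each is a nitrone, with a methylene end at C9 double-bonded to N4, and O3 singly bonded to N4. As drawn, N4 carries the formal plus charge and O3 the formal minus charge. Two new bonds form in both members, C9-C2 and O3-C8. No bond is drawn as breaking outright: C9-N4 drops to a single bond, and C2-C8 goes from triple to double. The one change is the group on N4. In the (methoxycarbonyl)methyl member, N4 carries a methylene joined to a methyl ester; in the ethyl member, it carries an ethyl group. N4 forms no new bond itself, and it stands next to C9 and O3, the nitrone atoms that do. Each product is a neutral five-membered ring of N4, C9, C2, C8 and O3, with a C2-C8 double bond, the methoxy group still on C8, and the member's own group still on N4.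

Each structure is the one optimised at B3LYP-D3(BJ)/def2-SVP, whatever the level of its energy; either member's barrier starts from the separated molecules; two barriers that lie 1.0 kcal/mol or less apart count as too close to call; every barrier below is an electronic energy in the gas phase.

The (methoxycarbonyl)methyl member's barrier stands at 11.3 kcal/mol and the ethyl member's at 12.3 kcal/mol at B3LYP/def2-SVP; at 1.0 kcal/mol apart the two are too close to call.

At B3LYP-D3(BJ)/def2-SVP the calculation gives 2.5 kcal/mol for the (methoxycarbonyl)methyl member and 5.9 kcal/mol for the ethyl member, a gap of 3.4 kcal/mol with the (methoxycarbonyl)methyl member as the lower.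

With the change of level the (methoxycarbonyl)methyl member's barrier moves by -8.8 kcal/mol and the ethyl member's by -6.4 kcal/mol; taken as the ethyl member's barrier less the (methoxycarbonyl)methyl member's, the gap is +1.0 kcal/mol at B3LYP/def2-SVP and +3.4 kcal/mol at B3LYP-D3(BJ)/def2-SVP, a move of 2.4 kcal/mol.

Over 266 counted pairs, made of 274 reactions of this class, 7.4 kcal/mol is the median size of a barrier's move and 0.6 kcal/mol that of a gap's; eight of ten gaps move by 1.1 kcal/mol or less; among the 181 pairs with a called gap at B3LYP/def2-SVP the order is the same at B3LYP-D3(BJ)/def2-SVP for 157, the other way round for 2 and too close to call for 22; this pair is one of those counted.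

For a further pair of this class, what the gap is at B3LYP/def2-SVP serves as the estimate at B3LYP-D3(BJ)/def2-SVP, and eight of ten stay within 1.1 kcal/mol of that; against a gap's 0.6 kcal/mol, a barrier's own median move is 7.4 kcal/mol: twice as much or more; the 1.1 kcal/mol comes from the spread of the gaps' moves and says nothing of the error of either level.

This pair's own move of the gap, 2.4 kcal/mol, lies beyond the 1.1 kcal/mol that covers eight cases of ten; at B3LYP/def2-SVP the two are too close to call; at B3LYP-D3(BJ)/def2-SVP the (methoxycarbonyl)methyl member has the lower barrier.

How often such an estimate holds was counted on some computed cases of the class; for further cases it may hold less often.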